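Note to self: read the drawing before touching any energy. Here it is: `C1C[C:2](=[CH2:5])[C:4]1=[CH2:8].COC(=O)[C:9]#[C:6]C>>COC(=O)[C:9]1=[C:6](C)[CH2:8][C:4]2=[C:2](CC2)[CH2:5]1`. C5 and C8 are bare methylene ends, double-bonded to C2 and C4. C2 and C4 are neighbours in a four-membered ring, and its other two ring atoms carry hydrogens alone. In the other partner, C6 and C9 are joined by a triple bond. C6 carries a methyl group and C9 carries the methyl ester group.

Reading across the arrow, C8-C6 forms and C5-C9 forms. C4-C2 rises to a double bond, while C8-C4 and C2-C5 each drop to a single bond. C6-C9 stays as a double bond in the product. C5, C9, C6, C8, C4 and C2 now make up a six-membered ring, fused to the four-membered one.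

The step drawn here, read from left to right, is a Diels-Alder reaction with an alkyne as the dienophile.

Turning an acyl group about its bond to the alkyne carbon can give more than one saddle point, and only one of them is given here, so its barrier is not shown to be the lowest; in a check of twelve reactions of ester and ketone alkynes (b3lyp-d3bj with def2-svp, three starts each, one group turned) two or three were found, the next about as high as the lowest on ten.

What would one expect from the structures alone? The forecaster reasoned that the four-membered ring would lock the diene s-cis and that this would cost the diene nothing. It expected the two unsubstituted methylene ends to make the diene more reactive. The ester group should bring the barrier down against an unactivated alkyne. The methyl group on C6 should make the approach slightly less favourable. The forecaster reasoned that turning a triple bond into a double bond and two sigma bonds should make the step strongly exothermic.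

Now the height of the climb. Unless something else is named, barriers are counted from the separated molecules and given in electronic energy, in the gas phase, at ωB97M-V/def2-TZVP//B3LYP-D3(BJ)/def2-SVP. The calculation arrives at a 21.2 kcal/mol barrier above the separated molecules, in electronic energy at ωB97M-V/def2-TZVP//B3LYP-D3(BJ)/def2-SVP in the gas phase. The blind forecast of 18.0 kcal/mol for the barrier in electronic energy above the separated molecules at ωB97M-V/def2-TZVP//B3LYP-D3(BJ)/def2-SVP in the gas phase came out 3.2 kcal/mol too low.

The two partners also form a complex, and that gives a second place to count from. This second zero carries a 26.7 kcal/mol barrier above the complex of the two partners, in electronic energy at ωB97M-V/def2-TZVP//B3LYP-D3(BJ)/def2-SVP in the gas phase.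

How far apart do the two zeros lie? Counted from the complex of the two partners the barrier in electronic energy at B3LYP-D3(BJ)/def2-SVP in the gas phase is 7.5 kcal/mol higher than counted from the separated molecules. One caution: in a basis of this size each partner borrows the other's basis functions once the two are close, which lowers the complex and the transition state by a few kcal/mol against the separated molecules (basis-set superposition).

Next question: what happens when the structures stay put and only the method is swapped? Keeping the structures of the saddle point and of the minima on both sides as B3LYP-D3(BJ)/def2-SVP gave them, the barrier in electronic energy above the separated molecules in the gas phase is 15.2 kcal/mol at B3LYP-D3(BJ)/def2-SVP, 14.4 kcal/mol at B3LYP-D3(BJ)/6-31G(d), 18.2 kcal/mol at M06-2X/6-31G(d), 22.4 kcal/mol at ωB97X-D/def2-TZVP and 21.2 kcal/mol at ωB97M-V/def2-TZVP.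

Now swap by swap. With the first swap, from B3LYP-D3(BJ)/def2-SVP to B3LYP-D3(BJ)/6-31G(d)//B3LYP-D3(BJ)/def2-SVP the barrier, counted from the separated molecules, moves by 0.8 kcal/mol: the two values count as about the same; both barriers are in electronic energy in the gas phase. With the second, from B3LYP-D3(BJ)/def2-SVP to M06-2X/6-31G(d)//B3LYP-D3(BJ)/def2-SVP the barrier, counted from the separated molecules, rises by 3.0 kcal/mol; both barriers are in electronic energy in the gas phase. And with the third, from B3LYP-D3(BJ)/def2-SVP to ωB97X-D/def2-TZVP//B3LYP-D3(BJ)/def2-SVP the barrier, counted from the separated molecules, rises by 7.2 kcal/mol; both barriers are in electronic energy in the gas phase.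

Last, where the step leads. The step ends with a reaction energy that comes to -61.8 kcal/mol between the separate, relaxed molecules of the two sides, in electronic energy at ωB97M-V/def2-TZVP//B3LYP-D3(BJ)/def2-SVP in the gas phase. The blind forecast of -48.0 kcal/mol for the reaction energy in electronic energy between the separate, relaxed molecules of the two sides at ωB97M-V/def2-TZVP//B3LYP-D3(BJ)/def2-SVP in the gas phase came out 13.8 kcal/mol too high. The path has a reaction energy that comes to -56.3 kcal/mol between the minima at the two ends of the path, in electronic energy at ωB97M-V/def2-TZVP//B3LYP-D3(BJ)/def2-SVP in the gas phase. It also carries a reaction energy that comes to -55.5 kcal/mol between the minima at the two ends of the path, in electronic energy at B3LYP-D3(BJ)/def2-SVP in the gas phase.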